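`CCC[C:6]([N-:1][N+:8]#[C:3]C)=[O:2]`

Which bonds have to be made and which broken, among the atoms O2, C3, N8, N1 and C6, in `CCC[C:6]([N-:1][N+:8]#[C:3]C)=[O:2]>>CCC[c:6]1[n:1][n:8][c:3](C)[o:2]1`?

As drawn, from left to right, this step is a ring closure of an N-acyl nitrile imine to a 1,3,4-oxadiazole.

One bond forms, C3-O2, and no bond breaks. Three bonds already present change their order: N1-C6, C3-N8 and C6-O2. Reactant and product are isomers, with the same atoms in each.

What does the reactant hold at these atoms? In `C[C:3]#[N+:8][N-:1][C:6](=[O:2])CCC` the reacting atoms lie in the open sequence O2, C6, N1, N8, C3. C6 is a carbonyl carbon: it has a double bond to O2 and a single bond to N1, and it carries the propyl group. N1 bears the formal negative charge; its two neighbours are C6 and N8, and it carries no hydrogen. N8 bears the formal positive charge and has a triple bond to C3. C3 carries the methyl group, which is its second neighbour.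

Where does the new bond go? C3-O2 joins the two ends of that sequence: the carbonyl oxygen bonds to the carbon of the triple bond, and a ring closes.

What becomes of the bonds already there? Read with the ring written in alternating single and double bonds, C6-O2 drops to a single bond and N1-C6 rises to a double bond. C3-N8, a triple bond in the reactant, is a double bond in that drawing.

What is new in the product? `CCC[c:6]1[n:1][n:8][c:3](C)[o:2]1` has a five-membered ring in which O2 links the two ring carbons. C6 now bears the propyl group and C3 the methyl group, and neither nitrogen bears a formal charge.

Counted from the reactant at its lowest located minimum; in this class one molecule passes through the saddle point; all at B3LYP-D3(BJ)/def2-SVP in the gas phase, the geometries and harmonic frequencies too. Added here is the change in zero-point energy, the energy that a molecule's vibrations keep even at absolute zero. 7.2 kcal/mol in electronic energy, 6.8 kcal/mol with zero-point energy: a correction of -0.4 kcal/mol. 97 reactions counted for the class: a median correction of -0.4 kcal/mol, four in five between -0.5 kcal/mol and -0.3 kcal/mol. For a further reaction of the class: its electronic barrier less 0.4 kcal/mol, margin 0.1 kcal/mol: enough in at least four of five counted reactions. Here: 6.8 kcal/mol with the median correction, 6.8 kcal/mol by the calculation: 0.0 kcal/mol apart, inside the margin.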